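What sits on the reacting atoms as drawn? The step is `FC(F)(F)[C@H:3]([C@H:9](F)[CH:5]=[CH2:2])[CH:1]=[CH2:7]>>FC(F)(F)/[CH:3]=[CH:1]\[CH2:7][CH2:2]/[CH:5]=[CH:9]\F`. C9 carries a fluorine and C3 carries the trifluoromethyl group, and these two carbons are bonded to each other. C9 also bears the vinyl arm of C5 and C2, while C3 bears the vinyl arm of C1 and C7.

Which bonds have to change? C9-C3 breaks and C2-C7 forms. C5-C9 and C3-C1 each rise to a double bond, and C2-C5 and C1-C7 each drop to a single bond.

As drawn, from left to right, this step is a Cope rearrangement.

At the transition state the reacting atoms form a ring of six atoms, in a boat shape.

The forecaster reasoned that a boat path should lie above a chair path. The forecaster argued that two electron-withdrawing groups on the breaking bond should weaken it. It thought a fluorine lone pair might also stabilize radical character at C9. The forecaster concluded that the barrier should lie somewhat under that of the unsubstituted boat.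

The forecaster expected two terminal alkenes becoming two disubstituted alkenes to release energy. Relief of the adjacent fluorine and trifluoromethyl groups would add to that. Fluorine on a vinylic carbon and the two cis double bonds should take some of it back. The forecaster concluded that the step should run downhill.

Before any energy can mean something, what exactly is being counted? The setting, unless another is named: electronic energy, ωB97M-V/def2-TZVP//B3LYP-D3(BJ)/def2-SVP, the gas phase, with a barrier measured from the reactant at its lowest located minimum.

How high is the saddle point, then? The calculation finds a barrier of 50.3 kcal/mol at ωB97M-V/def2-TZVP//B3LYP-D3(BJ)/def2-SVP in the gas phase, in electronic energy, above the reactant at its lowest located minimum.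

The blind forecast of 36.0 kcal/mol for the barrier in electronic energy above the reactant at its lowest located minimum at ωB97M-V/def2-TZVP//B3LYP-D3(BJ)/def2-SVP in the gas phase proved 14.3 kcal/mol too low.

From which point is the climb counted? The minimum at the reactant end of the path serves as a starting point too, with a barrier of 49.7 kcal/mol at ωB97M-V/def2-TZVP//B3LYP-D3(BJ)/def2-SVP in the gas phase, in electronic energy, above the minimum at the reactant end of the path.

Does the figure survive a change of method? Level after level on the same structures (the saddle point and the minima on both sides, from B3LYP-D3(BJ)/def2-SVP), the barrier in electronic energy above the reactant at its lowest located minimum in the gas phase reads 41.1 kcal/mol at B3LYP-D3(BJ)/def2-SVP, 43.7 kcal/mol at B3LYP/6-31G(d), 40.7 kcal/mol at B3LYP-D3(BJ)/6-31G(d), 48.0 kcal/mol at M06-2X/def2-TZVP and 50.3 kcal/mol at ωB97M-V/def2-TZVP.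

What does each change do, measured against the level of the geometry? In electronic energy in the gas phase, the change from B3LYP-D3(BJ)/def2-SVP to B3LYP/6-31G(d)//B3LYP-D3(BJ)/def2-SVP raises the barrier, counted from the reactant at its lowest located minimum, by 2.6 kcal/mol. In electronic energy in the gas phase, the change from B3LYP-D3(BJ)/def2-SVP to B3LYP-D3(BJ)/6-31G(d)//B3LYP-D3(BJ)/def2-SVP moves the barrier, counted from the reactant at its lowest located minimum, by 0.4 kcal/mol: the two values count as about the same. In electronic energy in the gas phase, the change from B3LYP-D3(BJ)/def2-SVP to M06-2X/def2-TZVP//B3LYP-D3(BJ)/def2-SVP raises the barrier, counted from the reactant at its lowest located minimum, by 6.9 kcal/mol.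

Where does the step lead? The path has a -1.4 kcal/mol reaction energy at B3LYP-D3(BJ)/def2-SVP in the gas phase, in electronic energy, between the minima at the two ends of the path. The calculation finds a -1.0 kcal/mol reaction energy at ωB97M-V/def2-TZVP//B3LYP-D3(BJ)/def2-SVP in the gas phase, in electronic energy, between the minima at the two ends of the path. The step shows a -0.3 kcal/mol reaction energy at ωB97M-V/def2-TZVP//B3LYP-D3(BJ)/def2-SVP in the gas phase, in electronic energy, between the reactant and the product, each at its lowest located minimum.

The blind forecast of -5.0 kcal/mol for the reaction energy in electronic energy between the reactant and the product, each at its lowest located minimum at ωB97M-V/def2-TZVP//B3LYP-D3(BJ)/def2-SVP in the gas phase proved 4.7 kcal/mol too low.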